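In `O=c1o[cH:1][cH:2][cH:6][cH:3]1.CC(C)[C:4](C)=[CH2:8]>>CC(C)[C@:4]1(C)[C@H:3]2C(=O)O[C@H:1]([CH:2]=[CH:6]2)[CH2:8]1`, two bonds have to be made: C3-C4 and C1-C8. Neither is present in the starting molecules. No bond is drawn as breaking outright, and the remaining change lies in the bond orders. C4-C8 drops to a single bond. C3-C6 and C2-C1 each drop to a single bond, and C6-C2 rises to a double bond.

As drawn, from left to right, this step is a Diels-Alder reaction of a 2-pyrone with an alkene.

The partners can be read off the drawing. The six-membered ring holds one oxygen with a carbonyl carbon beside it; C1 is bonded to that ring oxygen and C3 to the carbonyl carbon. The other molecule has a methylene end, C8, and a carbon, C4, that bears a methyl and an isopropyl group. In the product, C1 and C3 are the bridgeheads of a bicyclic skeleton, joined by three bridges of two atoms each: the ester group, C2 and C6, and C4 and C8.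

How high is the barrier on the way to this skeleton? Once one number stands, what becomes of it when the same saddle point is evaluated by another method, or with a continuum solvent? And where does the product lie?

Barriers are counted from the separated molecules; unless something else is named they are given in electronic energy, in the gas phase, at ωB97M-V/def2-TZVP//B3LYP-D3(BJ)/def2-SVP. The calculation arrives at a barrier in electronic energy above the separated molecules at ωB97M-V/def2-TZVP//B3LYP-D3(BJ)/def2-SVP in the gas phase that comes to 21.8 kcal/mol.

That figure belongs to one choice of method. Keeping the structures fixed and changing only the method for the energies yields a set of values for one saddle point. The barrier in electronic energy above the separated molecules in the gas phase, always with the saddle point and the minima on both sides as optimised at B3LYP-D3(BJ)/def2-SVP, comes to 17.3 kcal/mol at B3LYP-D3(BJ)/def2-SVP, 28.8 kcal/mol at B3LYP/6-31G(d), 17.8 kcal/mol at M06-2X/6-31G(d) and 21.8 kcal/mol at ωB97M-V/def2-TZVP. Two of these can also be read as shifts against the method that produced the geometries. For the first, in electronic energy in the gas phase, the change from B3LYP-D3(BJ)/def2-SVP to B3LYP/6-31G(d)//B3LYP-D3(BJ)/def2-SVP raises the barrier, counted from the separated molecules, by 11.5 kcal/mol. For the second, in electronic energy in the gas phase, the change from B3LYP-D3(BJ)/def2-SVP to M06-2X/6-31G(d)//B3LYP-D3(BJ)/def2-SVP moves the barrier, counted from the separated molecules, by 0.5 kcal/mol, which counts as about the same.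

The continuum solvents come last, each in two treatments. One pair concerns the first solvent: going from the gas phase to a conductor-like polarizable continuum model of acetonitrile at B3LYP-D3(BJ)/def2-SVP, in electronic energy, moves the barrier, counted from the separated molecules, by 0.5 kcal/mol, which counts as about the same, and going from the gas phase to the SMD (solvation model based on density) continuum model of acetonitrile at B3LYP-D3(BJ)/def2-SVP, in electronic energy, moves the barrier, counted from the separated molecules, by 0.5 kcal/mol, which counts as about the same. The other pair concerns the second solvent: going from the gas phase to a conductor-like polarizable continuum model of toluene at B3LYP-D3(BJ)/def2-SVP, in electronic energy, moves the barrier, counted from the separated molecules, by 0.2 kcal/mol, which counts as about the same, and going from the gas phase to the SMD (solvation model based on density) continuum model of toluene at B3LYP-D3(BJ)/def2-SVP, in electronic energy, moves the barrier, counted from the separated molecules, by 0.2 kcal/mol, which counts as about the same.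

What remains is the end of the path. The step has a reaction energy in electronic energy between the minima at the two ends of the path at B3LYP-D3(BJ)/def2-SVP in the gas phase that comes to -17.4 kcal/mol. It also has a reaction energy in electronic energy between the minima at the two ends of the path at ωB97M-V/def2-TZVP//B3LYP-D3(BJ)/def2-SVP in the gas phase that comes to -24.5 kcal/mol.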